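Two bonds have to be made in `CO/[CH:1]=[CH:6]/[CH:4]=[CH:5]/C.O=C1OC[CH:3]=[CH:2]1>>CO[C@@H:1]1[CH:6]=[CH:4][C@H:5](C)[C@H:2]2C(=O)OC[C@@H:3]12`: C5-C2 and C1-C3. In the drawing, no connection between two atoms is lost altogether. Instead, C6-C1 drops to a single bond, C5-C4 drops to a single bond, C2-C3 drops to a single bond, and C4-C6 rises to a double bond. C1 bears the methoxy group and C5 the methyl group. C2 and C3 lie in the five-membered ring; C2 is joined to the carbonyl carbon, and C3 to the methylene carbon beside the ring oxygen. In the product, C1, C6, C4, C5, C2 and C3 make up a six-membered ring that shares C2-C3 with the five-membered ring. As drawn, from left to right, this step is a Diels-Alder reaction.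

The saddle point and the minima on both sides were optimised at B3LYP-D3(BJ)/def2-SVP in gas phase, and every other level used here is a single point on those geometries. At the saddle point the reacting atoms form a ring of six atoms, and the transition state is exo. How high is the barrier, and what is the reaction energy? How far do these numbers differ from one level to another? Unless the sentence names something else, read every energy as electronic energy at B3LYP-D3(BJ)/def2-SVP in the gas phase and every barrier as measured from the separated molecules. For the geometry's own level, the calculation gives a 12.7 kcal/mol barrier at B3LYP-D3(BJ)/def2-SVP in the gas phase, in electronic energy, above the separated molecules. The step as a whole comes to a reaction energy of -35.8 kcal/mol at B3LYP-D3(BJ)/def2-SVP in the gas phase, in electronic energy, between the separate, relaxed molecules of the two sides.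

Three other levels remain, taken one after another. What does the first of them give? On those geometries the calculation yields a 24.4 kcal/mol barrier at B3LYP/6-31G(d)//B3LYP-D3(BJ)/def2-SVP in the gas phase, in electronic energy, above the separated molecules. For the whole step there is a reaction energy of -25.6 kcal/mol at B3LYP/6-31G(d)//B3LYP-D3(BJ)/def2-SVP in the gas phase, in electronic energy, between the separate, relaxed molecules of the two sides. With B3LYP-D3(BJ)/def2-SVP as the reference, B3LYP/6-31G(d)//B3LYP-D3(BJ)/def2-SVP gives a barrier, counted from the separated molecules, that is 11.7 kcal/mol higher, in electronic energy in the gas phase.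

Next comes another functional on that same basis set. On the same geometries the calculation arrives at a 14.8 kcal/mol barrier at M06-2X/6-31G(d)//B3LYP-D3(BJ)/def2-SVP in the gas phase, in electronic energy, above the separated molecules. The two sides of the step are separated by a reaction energy of -41.4 kcal/mol at M06-2X/6-31G(d)//B3LYP-D3(BJ)/def2-SVP in the gas phase, in electronic energy, between the separate, relaxed molecules of the two sides. With B3LYP-D3(BJ)/def2-SVP as the reference, M06-2X/6-31G(d)//B3LYP-D3(BJ)/def2-SVP gives a barrier, counted from the separated molecules, that is 2.1 kcal/mol higher, in electronic energy in the gas phase.

Finally, the basis set of the geometry's level returns and brings another functional. On those geometries the last level provides a 10.8 kcal/mol barrier at PBE0-D3(BJ)/def2-SVP//B3LYP-D3(BJ)/def2-SVP in the gas phase, in electronic energy, above the separated molecules. For the whole step it provides a reaction energy of -44.7 kcal/mol at PBE0-D3(BJ)/def2-SVP//B3LYP-D3(BJ)/def2-SVP in the gas phase, in electronic energy, between the separate, relaxed molecules of the two sides. With B3LYP-D3(BJ)/def2-SVP as the reference, PBE0-D3(BJ)/def2-SVP//B3LYP-D3(BJ)/def2-SVP gives a barrier, counted from the separated molecules, that is 1.9 kcal/mol lower, in electronic energy in the gas phase.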